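The forecaster could see the two drawn structures, the list of bonds that change, and the method that was to be used; it could see no energy, no distance and no geometry from the calculation. The starting material is `CC1=C(O)C(=O)CN1`, a five-membered ring that holds a nitrogen, a ketone, and a double bond carrying a hydroxyl group at one end and a methyl group at the other. The product is `CC1(C(O)=C=O)CN1`, a three-membered ring with nitrogen in it, whose quaternary carbon carries the methyl group and a hydroxy-substituted ketene. With labels the step reads `C[C:7]1=[C:9](O)[C:5](=[O:2])[CH2:1]N1>>C[C:7]1([C:9](O)=[C:5]=[O:2])N[CH2:1]1`. The methylene carbon C1 is the atom that moves. C1-C5 breaks, and C1-C7 forms. In the drawn structures C9-C7 drops to a single bond, and C9-C5 rises to a double bond. The four reacting carbons C1, C5, C9 and C7 make up a ring of four atoms at the transition state.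

From these structures the forecaster reasoned that a conjugated ring would be traded for a very small ring and a cumulated double bond. It reasoned that such a trade should cost a great deal of energy. The forecaster concluded that the transition state should therefore look like the product, with C1 expected close to its new partner and the old bond expected to be largely gone. The forecaster argued that the barrier would have to exceed the cost of the reaction by a further margin, since it thought a bridged arrangement of three carbons with a ketene in the making would be costly in itself. It also expected some help from the nitrogen next to C7 and from the methyl group on C7, which it thought should ease the arrival of C1.

Now the geometry of the saddle point. The calculation gives lengths of 1.89 Å for C1-C7 and 2.33 Å for C1-C5 at the transition state. For reference, the calculation gives a C1-C5 distance of 1.53 Å at the reactant end of the path and a C1-C7 distance of 1.49 Å at the product end of the path. The saddle point has a single imaginary frequency of 630i cm-1, and the path has a single stage.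

How much bonding is left, and how much is new? A word on definitions: the charges are IAO charges and the bond orders are of Wiberg's kind, in the IAO basis, at B3LYP-D3(BJ)/def2-SVP. The calculation gives a C1-C7 bond order of 0.51 at the transition state and a C1-C5 bond order of 0.24. In the calculation, on average the two forming and breaking bonds stand at 64% of their change in bond order. Along the rest of the four-atom ring the calculation gives a C9-C5 bond order of 1.49 and a C9-C7 bond order of 1.11.

Then the cost. A word on conventions: energies are given in electronic energy at ωB97M-V/def2-TZVP//B3LYP-D3(BJ)/def2-SVP in the gas phase, unless something else is named, and a barrier is counted from the minimum at the reactant end of the path. For the step as a whole the calculation gives a reaction energy of 49.3 kcal/mol in electronic energy between the minima at the two ends of the path at ωB97M-V/def2-TZVP//B3LYP-D3(BJ)/def2-SVP in the gas phase. The climb to the saddle point was evaluated with three functionals: on this one geometry the barrier in electronic energy above the minimum at the reactant end of the path in the gas phase comes to 89.9 kcal/mol at B3LYP-D3(BJ)/def2-SVP, 88.9 kcal/mol at M06-2X/def2-TZVP and 89.3 kcal/mol at ωB97M-V/def2-TZVP.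

That leaves the four guesses, one at a time. On the bond being made: the blind forecast of 1.80 Å for C1-C7 at the transition state came out 0.09 Å too short, which counts as a hit. On the bond being given up: the forecast of 2.15 Å for C1-C5 came out 0.18 Å too short. On the place of the saddle point along the path: the blind forecast that the transition state would be late holds: this is a late transition state. On the height of the climb: the blind forecast of 55.0 kcal/mol for the barrier in electronic energy above the minimum at the reactant end of the path at ωB97M-V/def2-TZVP//B3LYP-D3(BJ)/def2-SVP in the gas phase came out 34.3 kcal/mol too low.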